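`C[C:3](C)=[CH2:7].Clc1ccc([C:6](=[O:1])[O:4][OH:5])cc1>>C[C:3]1(C)[CH2:7][O:5]1.Clc1ccc([C:6]([OH:1])=[O:4])cc1`

`C[C:3](CC#N)=[CH2:7].Clc1ccc([C:6](=[O:1])[O:4][OH:5])cc1>>C[C@@:3]1(CC#N)[CH2:7][O:5]1.Clc1ccc([C:6]([OH:1])=[O:4])cc1`

Each of the two reactions drawn here, read from left to right, is an epoxidation of an alkene by a peracid (the Prilezhaev reaction).

The methyl member and the cyanomethyl member share the same oxidant and the same kind of double bond. The oxidant is a peracid: a benzene ring with a chlorine atom para to the carbon C6, which bears the carbonyl oxygen O1 and the peroxy chain of O4, O5 and the hydrogen H5. Its partner in each member is an alkene whose double bond joins C3 to the terminal methylene carbon C7. In both members, O5 passes from the peracid to the alkene: C7-O5 and C3-O5 form, O5-O4 and O5-H5 break, and H5-O1 forms. C7-C3 drops to a single bond, O4-C6 rises to a double bond, and C6-O1 drops to a single bond. The one change sits directly on C3, an atom that gains a bond. C3 carries a methyl group in both alkenes; its second substituent is a methyl group in the methyl member and a cyanomethyl group in the cyanomethyl member, whose methylene carbon is bonded to C3 and carries the cyano group. Both members yield an epoxide and a carboxylic acid. The epoxide ring has three members, two carbons and one oxygen. In the methyl member, C3 of the epoxide bears two methyl groups; in the cyanomethyl member, it bears a methyl group and a cyanomethyl group and is drawn in one configuration. The acid is the same in both: C6 keeps its aryl ring, with O4 as the carbonyl oxygen and O1 carrying the former H5.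

The barriers are told in electronic energy, all of them at B3LYP-D3(BJ)/def2-SVP; both media are asked on one set of geometries, optimised in the gas phase; the zero of both barriers is the separated molecules; a gap is called only where it is larger than 1.0 kcal/mol. In the gas phase, the methyl member has a barrier of 9.5 kcal/mol and the cyanomethyl member one of 11.4 kcal/mol; the methyl member's is the lower by 1.9 kcal/mol. In a conductor-like polarizable continuum model of toluene the calculation gives 8.2 kcal/mol for the methyl member and 10.7 kcal/mol for the cyanomethyl member: the methyl member has the lower one, by 2.5 kcal/mol. The methyl member's barrier moves by -1.3 kcal/mol from the gas phase to the conductor-like model of toluene, the cyanomethyl member's by -0.7 kcal/mol; the gap, the cyanomethyl member's barrier less the methyl member's, goes from +1.9 kcal/mol to +2.5 kcal/mol: a move of 0.6 kcal/mol. Across 549 counted pairs of 402 reactions in this class, the same change of medium moves a barrier by 0.8 kcal/mol in the median and a pair's gap by 0.3 kcal/mol, sizes without sign; eight of ten gaps move by 0.7 kcal/mol or less; where the gap is called in the gas phase, in 388 pairs, the order holds in the conductor-like model of toluene in 357, turns in none and is too close to call in 31; the count holds this pair too. With a further pair of the class in view, the estimate of the gap in the conductor-like model of toluene is the gap in the gas phase, to within 0.7 kcal/mol in eight cases of ten; the barriers themselves move at least twice as far: 0.8 kcal/mol in the median against 0.3 kcal/mol; none of these numbers says how accurate the continuum model is. Worked on this pair: a move of 0.6 kcal/mol, within the 0.7 kcal/mol that eight of ten keep; and the order stands: the lower barrier is the methyl member's in the gas phase and in the conductor-like model of toluene.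

How often such an estimate holds was counted on some computed cases of the class; for further cases it may hold less often.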